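Which bonds are made and broken in `C[Se@:8](=[O:6])[CH2:7][CH2:5]c1ccccn1>>C[Se:8][OH:6].c1ccc([CH:5]=[CH2:7])nc1`, and what stands at the reacting atoms? As drawn, from left to right, this step is a selenoxide syn elimination. H5-O6 has to form, while H5-C5 and C7-Se8 have to break. C5-C7 rises to a double bond, and Se8-O6 drops to a single bond. The reactant, `C[Se@:8](=[O:6])[CH2:7][CH2:5]c1ccccn1`, has Se8 as a drawn stereocentre carrying a methyl group, O6 and C7. C7 is a methylene carbon joined to C5. C5 is a methylene carbon that bears H5 and is joined to a pyridine ring at the ring carbon next to the nitrogen. At the saddle point the reacting atoms H5, C5, C7, Se8 and O6 form a ring of five atoms. One product, `C[Se:8][OH:6]`, has a methyl group and a hydroxyl group made of O6 and H5 on Se8. The other product, `[CH2:7]=[CH:5]c1ccccn1`, has C5 and C7 as a vinyl group on that ring carbon of the pyridine ring. The zero of every barrier is the reactant at its lowest located minimum; no structure was relaxed in a solvent model: each such model acts on the gas-phase geometries as they are; one level serves throughout, B3LYP-D3(BJ)/def2-SVP, and the energies are electronic. From the gas phase to a conductor-like polarizable continuum model of acetonitrile this step's barrier goes from 15.5 kcal/mol to 17.9 kcal/mol: the change of medium shifts the barrier by +2.4 kcal/mol. With 134 steps of this class counted, this change of medium moves the barrier by +2.1 kcal/mol in the median; +0.8 kcal/mol to +3.0 kcal/mol covers eight of ten steps; this step, itself counted, lies within that span. If a further step of this class is in question, the estimate of the barrier in the conductor-like model of acetonitrile is the value in the gas phase plus 2.1 kcal/mol; the margin that goes with the estimate is 1.3 kcal/mol, the farthest that the span runs from its median; the margin takes up the spread of the shift: how near a continuum model comes to a real solvent is another matter; at 1.3 kcal/mol the margin is over half of the median's 2.1 kcal/mol: the rule says which way the barrier shifts rather than how far. Carried out on this step, the rule gives 15.5 kcal/mol plus 2.1 kcal/mol, that is 17.6 kcal/mol; the calculation in the conductor-like model of acetonitrile gives 17.9 kcal/mol; the gap, 0.3 kcal/mol, lies inside the margin; without the 2.1 kcal/mol of the rule the gap is 2.4 kcal/mol.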